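What has to happen in this bicyclic molecule to give the furan, and what barrier stands in the way of that step?

Start from the reaction as drawn, `N#C[C:6]1=[C:3](c2ccc(F)cc2)[C@H:7]2O[C@@H:2]1[CH:1]=[CH:8]2>>N#C[c:6]1[c:3](-c2ccc(F)cc2)[cH:7]o[cH:2]1.[CH:8]#[CH:1]`: the bonds to break are C7-C8 and C2-C1, and no two atoms that were apart become bonded.

As drawn, from left to right, this step is a retro-Diels-Alder loss of an alkyne from a 7-oxanorbornadiene to a furan.

Look at the reactant next. C2 and C7 are its two bridgeheads. Each bears one hydrogen, and each is bonded to the bridging oxygen. Two further bridges join them, and each of these is a pair of carbons linked by a double bond: C1 and C8 on one side, C3 and C6 on the other. The carbons C2, C6, C3, C7, C8 and C1 make up a six-membered ring, and the oxygen spans it, which gives two five-membered rings that share that oxygen.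

The two double bonds carry different groups. C1 and C8 each bear one hydrogen and nothing else. C6 bears the cyano group, and C3 bears a fluorophenyl group with its fluorine para to the link to C3.

The two bonds that break are the two ends of the pair C1 and C8, which cuts that pair out of the bicycle. C1-C8 rises to a triple bond. In the remaining skeleton, C7-C3 rises to a double bond, C6-C2 rises to a double bond, and C3-C6 drops to a single bond. The bridging oxygen keeps both of its bonds.

The products are acetylene, with one hydrogen on each carbon, and a new furan ring of the oxygen, C2, C6, C3 and C7. That ring has hydrogen on C2 and C7, the cyano group on C6 and the fluorophenyl group on C3.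

Both barriers count from the reactant at its lowest located minimum, at B3LYP-D3(BJ)/def2-SVP, with geometries and harmonic frequencies of that level, as an ideal gas at 298.15 K and 1 atm; in this class one molecule passes through the saddle point.

The Gibbs free energy of activation is the electronic barrier plus the changes in zero-point energy and thermal enthalpy, plus the entropy term, which is minus the temperature times the change in entropy.

This reaction's barrier: 40.1 kcal/mol in electronic energy, 35.9 kcal/mol in free energy; the correction is -4.2 kcal/mol.

One molecule keeps its translation and nearly all its rotation: the entropy term alone comes to -1.4 kcal/mol.

Four in five of 196 counted reactions of the class show a correction from -4.4 kcal/mol to -3.0 kcal/mol, median -3.8 kcal/mol; here it lies inside that range.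

A margin of 0.8 kcal/mol around the electronic barrier less 3.8 kcal/mol took in at least four in five of these reactions: keep it for a further reaction.

Here: 40.1 kcal/mol less 3.8 kcal/mol leaves 36.3 kcal/mol, against 35.9 kcal/mol computed: 0.4 kcal/mol apart, inside the margin.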